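The bonds at stake can be read from `C[C@@H:2]1[CH:9]=[C:6](c2ccc([N+](=O)[O-])cc2)[CH2:1][C:3]1=[O:5]>>C/[CH:2]=[CH:9]\[C:6](c1ccc([N+](=O)[O-])cc1)=[CH2:1].[C-:3]#[O+:5]`: C2-C3 and C1-C3 break, C2-C9 and C6-C1 rise to double bonds, C9-C6 drops to a single bond, and C3-O5 goes from the double bond of a ketone to the triple bond of carbon monoxide. Both breaking bonds end at C3, so C3 and O5 leave as one small molecule. The reactant is a five-membered ring, and the four ring carbons that remain become an open chain. C2 carries the methyl group and is drawn as a stereocentre, while C6 carries the nitrophenyl ring. The step drawn here, read from left to right, is a cheletropic loss of carbon monoxide from a cyclic ketone to a diene.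

How high does the path climb on its way to the saddle point? From which starting point is that height counted? How far does the figure move when the method or the surroundings change? For the height of the saddle point, what follows is electronic energy at ωB97M-V/def2-TZVP on geometries from B3LYP-D3(BJ)/def2-SVP in the gas phase wherever nothing else is named, with each barrier counted from the reactant at its lowest located minimum. For this step the calculation finds a barrier in electronic energy above the reactant at its lowest located minimum at ωB97M-V/def2-TZVP//B3LYP-D3(BJ)/def2-SVP in the gas phase that comes to 60.1 kcal/mol.

The reactant here is one molecule. The minimum at the reactant end of the path is a starting point of its own, and the count from there yields a barrier in electronic energy above the minimum at the reactant end of the path at ωB97M-V/def2-TZVP//B3LYP-D3(BJ)/def2-SVP in the gas phase that comes to 60.1 kcal/mol.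

The next thing to vary is the method applied to the same structures. With the saddle point and the minima on both sides kept as optimised at B3LYP-D3(BJ)/def2-SVP, the barrier in electronic energy above the reactant at its lowest located minimum in the gas phase comes to 57.8 kcal/mol at B3LYP-D3(BJ)/def2-SVP, 55.7 kcal/mol at B3LYP-D3(BJ)/6-31G(d), 58.0 kcal/mol at M06-2X/def2-TZVP, 62.6 kcal/mol at ωB97X-D/6-311+G(d,p) and 60.1 kcal/mol at ωB97M-V/def2-TZVP. Each of these can be set against the method that supplied the geometries. With the functional kept, in electronic energy in the gas phase, the change from B3LYP-D3(BJ)/def2-SVP to B3LYP-D3(BJ)/6-31G(d)//B3LYP-D3(BJ)/def2-SVP lowers the barrier, counted from the reactant at its lowest located minimum, by 2.1 kcal/mol. With functional and basis set both replaced, in electronic energy in the gas phase, the change from B3LYP-D3(BJ)/def2-SVP to M06-2X/def2-TZVP//B3LYP-D3(BJ)/def2-SVP moves the barrier, counted from the reactant at its lowest located minimum, by 0.2 kcal/mol, which counts as about the same. Likewise, in electronic energy in the gas phase, the change from B3LYP-D3(BJ)/def2-SVP to ωB97X-D/6-311+G(d,p)//B3LYP-D3(BJ)/def2-SVP raises the barrier, counted from the reactant at its lowest located minimum, by 4.8 kcal/mol.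

The last setting to vary is the surrounding medium, with two solvents, each treated in two ways. Beginning with the first solvent, going from the gas phase to a conductor-like polarizable continuum model of toluene at B3LYP-D3(BJ)/def2-SVP, in electronic energy, raises the barrier, counted from the reactant at its lowest located minimum, by 1.4 kcal/mol. Staying with that solvent, going from the gas phase to the SMD (solvation model based on density) continuum model of toluene at B3LYP-D3(BJ)/def2-SVP, in electronic energy, raises the barrier, counted from the reactant at its lowest located minimum, by 2.8 kcal/mol. The second solvent comes next, and going from the gas phase to a conductor-like polarizable continuum model of acetonitrile at B3LYP-D3(BJ)/def2-SVP, in electronic energy, raises the barrier, counted from the reactant at its lowest located minimum, by 2.6 kcal/mol. The series ends with that solvent once more: going from the gas phase to the SMD (solvation model based on density) continuum model of acetonitrile at B3LYP-D3(BJ)/def2-SVP, in electronic energy, raises the barrier, counted from the reactant at its lowest located minimum, by 4.1 kcal/mol.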